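What has to change, bond by bond, in `C[C@@:1]1([CH:3]=O)[CH:2]=[CH:5][CH:8]=[C:4]1c1ccoc1>>C[C:1]1=[CH:2][CH:5]=[CH:8][C@:4]1(c1ccoc1)[CH:3]=O`, and what barrier does the calculation give for it?

One bond has to be made and one has to be broken: C3-C4 forms and C3-C1 breaks. The step drawn here, read from left to right, is a [1,5]-sigmatropic shift of an acyl group around a cyclopentadiene ring. Take the reactant, `C[C@@:1]1([CH:3]=O)[CH:2]=[CH:5][CH:8]=[C:4]1c1ccoc1`, atom by atom. Its five-membered ring runs C1, C2, C5, C8, C4 and back to C1. C1 is the one ring carbon with four single bonds: it carries a methyl group and a formyl group, whose carbon is C3, and it is joined to C2 and C4 in the ring. The ring holds two double bonds, C5-C2 and C4-C8, and the single bond C8-C5 links them. C2, C5 and C8 each carry one hydrogen. C4 carries a furan ring, joined to it through a carbon that is not bonded to the oxygen. C1 and C4 are neighbours in the ring, so the formyl carbon C3 ends on the ring atom next to the one it leaves. Four ring bonds change order as well. C1-C2 rises to a double bond and C8-C5 rises to a double bond. C4-C8 drops to a single bond and C5-C2 drops to a single bond. Nothing in the furan ring changes, and the formyl group keeps its carbon-oxygen double bond and its hydrogen. In the product, `C[C:1]1=[CH:2][CH:5]=[CH:8][C@@:4]1([CH:3]=O)c1ccoc1`, C4 is the ring carbon with four single bonds and bears both the furan ring and the formyl group, and C1 bears the methyl group as its one substituent.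

Both barriers are electronic energies in the gas phase, counted from the reactant at its lowest located minimum, on geometries from B3LYP-D3(BJ)/def2-SVP. From B3LYP-D3(BJ)/def2-SVP to B3LYP-D3(BJ)/def2-TZVP this step's barrier goes from 17.1 kcal/mol to 17.0 kcal/mol: by -0.1 kcal/mol. In its class, 136 steps computed alike, the same change comes to +0.3 kcal/mol in the median and to between -0.4 kcal/mol and +0.8 kcal/mol in eight of ten: this step lies inside that span. A small median move, +0.3 kcal/mol: what counts on a next step of this class computed alike is the allowance, 0.7 kcal/mol around the barrier at B3LYP-D3(BJ)/def2-SVP with the median added: it held in eight of ten or more of these steps. For this step too the sum came within the allowance: 17.4 kcal/mol, 0.4 kcal/mol from its barrier at B3LYP-D3(BJ)/def2-TZVP; without the median added the miss is 0.1 kcal/mol; this step is one of the 136 steps counted.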